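`[H]/N=[C:4](/N)[CH:7](C)/[N:1]=[CH:5]/C`

Two bonds have to break and one has to form in this fragmentation: C7-C4 breaks, C5-H5 breaks, and C4-H5 forms. The reactant, `[H]/N=[C:4](/N)[CH:7](C)/[N:1]=[CH:5]/C`, carries an amidine carbon, C4, on the methyl-bearing carbon C7. That carbon is joined through N1 to the imine carbon C5, which holds a methyl group and the hydrogen H5. The products are `C[C-:5]=[N+:1]=[CH:7]C` and `[H]/N=[CH:4]/N`. In the first of them C5, N1 and C7 form a chain drawn with a negative formal charge on C5 and a positive one on N1. The second is the amidine fragment, with the former H5 now standing on C4 where C7 stood. The hydrogen thus passes from one end of the three-atom chain to the carbon that departs from the other end.

The drawn structures leave several matters open. Where on the path does the transition state lie? Do the three bond changes take place in a single event or in separate ones? How far has each of them come at the saddle point? How high is the barrier? Each of these is taken up below, as the path is followed from the reactant end to the product end.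

Two conventions are needed for that. For the bonding analysis, the charges are IAO charges and the bond orders are of Wiberg's kind, in the IAO basis. For the energies, unless something else is named, an energy here is an electronic energy at B3LYP-D3(BJ)/def2-SVP in the gas phase, and a barrier is counted from the minimum at the reactant end of the path.

The point to inspect on the reactant side of the saddle point lies partway up the climb, and what matters there is the distance of H5 from its two carbon partners, set beside the state of the carbon-carbon bond: 25% into the stretch of the path in which the bonds change, the electronic energy at B3LYP-D3(BJ)/def2-SVP in the gas phase stands at 46.0 kcal/mol above the minimum at the reactant end of the path; C4-H5 is 1.86 Å long (bond order 0.09), C5-H5 is 1.13 Å long (0.84), C7-C4 is 2.06 Å long (0.68).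

The next thing to settle is the place of the saddle point itself. According to the computed path, the transition state lies at 44% of the stretch of the path in which the bonds change. As a description of its character, judged by how far the bond changes have come, the transition state is late.

With the saddle point located, the question of sequence can be put. On the course of the path as a whole, along the path the bonds change in one stage. For the hydrogen transfer taken by itself, at the transition state, C4-H5 and C5-H5 are about equally far along. For the cleavage of the carbon skeleton set against the release of the hydrogen, C7-C4 and C5-H5 are about equally far along at the transition state. The calculation settles this much about the relative progress of the bonds, and the discussion here goes no further than that.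

Beyond the saddle point the two fragments are what there is to look at: the separation of C7 from C4, and the position of H5 between the carbon it has left and the carbon it has joined. On this side, 74% into the stretch of the path in which the bonds change, the electronic energy at B3LYP-D3(BJ)/def2-SVP in the gas phase stands at 59.2 kcal/mol above the minimum at the reactant end of the path; C4-H5 is 1.12 Å long (bond order 0.83), C5-H5 is 1.84 Å long (0.10), C7-C4 is 2.51 Å long (0.09).

There remains the height of the climb. The path itself has a barrier in electronic energy above the minimum at the reactant end of the path at B3LYP-D3(BJ)/def2-SVP in the gas phase that comes to 69.1 kcal/mol. A single-point evaluation on the same geometries yields a barrier in electronic energy above the minimum at the reactant end of the path at ωB97M-V/def2-TZVP//B3LYP-D3(BJ)/def2-SVP in the gas phase that comes to 77.4 kcal/mol.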